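A forecaster working blind could see the drawing of the step and which bonds change, and could see no number from any calculation: no energy, no length, no charge. The drawing is `O=C1CC[N+:8](=[CH2:9])[N-:7]1.Fc1cccc(C[C:3]#[CH:5])c1>>O=C1CC[N:8]2[CH2:9][CH:5]=[C:3](Cc3cccc(F)c3)[N:7]12`.

As drawn, from left to right, this step is a 1,3-dipolar cycloaddition of an azomethine imine to an alkyne.

Partner A is `[CH2:9]=[N+:8]1CCC(=O)[N-:7]1`, which bears N7, N8 and C9, and partner B is `[CH:5]#[C:3]Cc1cccc(F)c1`, which bears C3 and C5. Partner A is a five-membered ring that holds a carbonyl group, two methylene groups and two adjacent nitrogens. N7 stands next to the carbonyl carbon and bears the formal negative charge. N8 bears the formal positive charge and is double-bonded to the exocyclic methylene carbon C9. Partner B is a terminal alkyne: C5 is the end carbon with its hydrogen, and C3 carries a methylene group leading to a fluorinated benzene ring. As drawn, C9-C5 and N7-C3 form, C9-N8 drops to a single bond, and C3 and C5 end up joined by a double bond. The product has two five-membered rings that share one nitrogen-nitrogen bond.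

The forecaster reasoned that the alkyne would bring no activating group to the reaction. It thought that bending the alkyne and giving up the delocalization in partner A would cost energy at the transition state. The forecaster concluded with a figure for the barrier above the complex of the two partners. The forecaster reasoned that C9-C5 would be the shorter contact at the transition state because it would join two lightly substituted ends. The forecaster expected N7-C3 to stay longer because it would link a delocalized nitrogen to the benzyl-bearing carbon. The forecaster pictured both bonds still beyond bonding distance with the alkyne already bending, and it concluded that the transition state would be central.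

The calculation locates a saddle point with a single imaginary frequency of 388i cm-1, and the path runs in one stage. The optimised structure has C9-C5 measuring 2.13 Å at the transition state. The forecast of 2.22 Å for C9-C5 came out 0.09 Å too long, which counts as a hit. The contact at the nitrogen of the lactam ring is N7-C3 measuring 2.43 Å. For this contact, the forecast of 2.45 Å for N7-C3 came out 0.02 Å too long, which counts as a hit. The finished product has C9-C5 measuring 1.51 Å at the product end of the path and N7-C3 measuring 1.40 Å.

The climb to the saddle point comes next. Unless the sentence names something else, read every energy as electronic energy at ωB97M-V/def2-TZVP on geometries from B3LYP-D3(BJ)/def2-SVP in the gas phase and every barrier as measured from the complex of the two partners. One set of structures, the saddle point and the minima on both sides as optimised at B3LYP-D3(BJ)/def2-SVP, gives a barrier in electronic energy above the complex of the two partners in the gas phase of 12.1 kcal/mol at B3LYP-D3(BJ)/def2-SVP, 13.7 kcal/mol at M06-2X/6-31G(d), 16.9 kcal/mol at M06-2X/def2-TZVP, 17.1 kcal/mol at ωB97X-D/def2-TZVP and 15.9 kcal/mol at ωB97M-V/def2-TZVP. The blind forecast of 20.0 kcal/mol for the barrier in electronic energy above the complex of the two partners at ωB97M-V/def2-TZVP//B3LYP-D3(BJ)/def2-SVP in the gas phase came out 4.1 kcal/mol too high. Beyond the saddle point, the path ends with a reaction energy of -52.9 kcal/mol between the minima at the two ends of the path, in electronic energy at ωB97M-V/def2-TZVP//B3LYP-D3(BJ)/def2-SVP in the gas phase.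

The frontier orbitals come next. Partner A has the HOMO of partner A at -6.2 eV at B3LYP-D3(BJ)/def2-SVP and the LUMO of partner A at -1.7 eV at B3LYP-D3(BJ)/def2-SVP. Partner B has the HOMO of partner B at -6.8 eV at B3LYP-D3(BJ)/def2-SVP and the LUMO of partner B at -0.5 eV at B3LYP-D3(BJ)/def2-SVP. The gap from the HOMO of partner B to the LUMO of partner A at B3LYP-D3(BJ)/def2-SVP, 5.1 eV, is smaller than the gap from the HOMO of partner A to the LUMO of partner B at B3LYP-D3(BJ)/def2-SVP, 5.7 eV.

What remains is how far the electrons have moved on the way to the saddle point. The bond orders are of Wiberg's kind, in the IAO basis and the charges are IAO charges, at B3LYP-D3(BJ)/def2-SVP. The methylene carbon of partner A has -0.21 e on C9 at the reactant end of the path against -0.15 e on C9 at the transition state. The anionic nitrogen has -0.34 e on N7 at the reactant end of the path against -0.31 e on N7 at the transition state. On the alkyne, the terminal carbon has -0.27 e on C5 at the reactant end of the path against -0.27 e on C5 at the transition state. The internal alkyne carbon has -0.01 e on C3 at the reactant end of the path against 0.03 e on C3 at the transition state.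

The new bonds show C9-C5 with a bond order of 0.37 and N7-C3 with a bond order of 0.20. The bonds of the starting partners show C9-N8 with a bond order of 1.39 and C5-C3 with a bond order of 2.50. C9-C5 has made 36% of its change in bond order, and N7-C3 has made 19% of its change in bond order. The two forming bonds have made 27% of their change in bond order on average. The calculation also assigns this structure a synchronicity of 0.69 at the transition state. Of the stretching of the two forming bonds in the imaginary mode, C9-C5 makes up 76%. C9-C5 is further along than N7-C3 at the transition state. As to the place of this structure on the path, the blind forecast that the transition state would be central does not hold: the saddle point is early.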